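Begin at the reactant end of the path, with the structures as drawn and nothing taken on trust: `c1ccc(C[C:5]2=[CH:1][CH:6]=[CH:3][C@@H:8]2[SiH3:9])cc1>>c1ccc(C[C:5]2=[CH:8][C@@H:3]([SiH3:9])[CH:6]=[CH:1]2)cc1`.

As drawn, from left to right, this step is a [1,5]-sigmatropic shift of a silyl group around a cyclopentadiene ring. A name settles nothing, and the atoms have to be checked one by one.

The ring as drawn has five members. Read it from C5 and the atoms run C1, C6, C3, C8 and back to C5. On the left of the arrow, C5 carries the benzyl group, C1, C6 and C3 each carry one hydrogen, and C8 carries one hydrogen and the silyl group, whose silicon is Si9. The drawn double bonds are C1-C5 and C3-C6. On the right of the arrow, the benzyl group still stands on C5, and Si9 stands on C3, a ring neighbour of C8.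

What must change to get from one drawing to the other? Si9-C8 breaks and Si9-C3 forms. C8-C5 rises to a double bond, and so does C6-C1. C3-C6 drops to a single bond, and so does C1-C5. The phenyl ring carries no label, and none of its bonds stands among the changes. The drawing says which atoms end up joined to which. It says nothing about the height of the path between them.

For that the calculation is needed, and its terms have to be clear. Throughout, energies are given in electronic energy at B3LYP-D3(BJ)/def2-SVP in the gas phase, unless something else is named, and a barrier is counted from the minimum at the reactant end of the path. Likewise, by bond order is meant the Wiberg bond order in the IAO basis.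

Do Si9-C3 and Si9-C8 change together or one after the other? Si9-C3 reaches half of its change at 42% of the stretch of the path in which the bonds change, and Si9-C8 reaches half of its change at 42% of that stretch.

Where on the path does the transition state stand? The transition state lies at 44% of that stretch. Judged by how far the bond changes have come, the transition state is central.

What do the two bonds at Si9 look like at that point? 44% into the stretch of the path in which the bonds change, the electronic energy at B3LYP-D3(BJ)/def2-SVP in the gas phase stands at 14.5 kcal/mol above the minimum at the reactant end of the path; Si9-C3 is 2.14 Å long (bond order 0.45), Si9-C8 is 2.16 Å long (0.41).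

How high is the barrier, and what does a second level of theory make of it? The calculation gives a 14.5 kcal/mol barrier in electronic energy above the minimum at the reactant end of the path at B3LYP-D3(BJ)/def2-SVP in the gas phase. Beside it stands a 12.8 kcal/mol barrier in electronic energy above the minimum at the reactant end of the path at ωB97M-V/def2-TZVP//B3LYP-D3(BJ)/def2-SVP in the gas phase.

How much of Si9-C8 is left at the close of the stretch, and how much of Si9-C3 is there? 100% into the stretch of the path in which the bonds change, the electronic energy at B3LYP-D3(BJ)/def2-SVP in the gas phase stands at 4.3 kcal/mol above the minimum at the reactant end of the path; Si9-C3 is 1.94 Å long (bond order 0.77), Si9-C8 is 2.61 Å long (0.06).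

At 100% of that stretch the path is not yet at its end: the energy there lies 3.6 kcal/mol above the minimum at the product end of the path.

Then comes a reaction energy in electronic energy between the minima at the two ends of the path at B3LYP-D3(BJ)/def2-SVP in the gas phase that comes to 0.7 kcal/mol.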